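Which bonds have to be made and broken in `C/[N+:8]([CH2-:7])=[CH:3]\C.C[C:1]#[C:4]Br>>C[N:8]1[CH2:7][C:1](C)=[C:4](Br)[C@@H:3]1C`? Two bonds form, C3-C4 and C7-C1, and you will find no bond that breaks outright. Look at the left side of the arrow. One partner, `[CH2-:7]/[N+:8](C)=[CH:3]/C`, is a chain of three atoms, C7, N8 and C3. C7 is a methylene end with a formal minus charge, N8 carries a methyl group and a formal plus charge, and C3 carries a hydrogen and a methyl group and is drawn double-bonded to N8. The other partner, `C[C:1]#[C:4]Br`, has a methyl group on C1 and a bromine on C4, and C4-C1 is drawn as a triple bond.

What becomes of the drawn bonds? C3-N8 drops to a single bond and C4-C1 drops to a double bond, while C7-N8 is drawn single on both sides of the arrow. Which end goes to which carbon? Read the labels: the methylene end C7 joins C1, the carbon with the methyl group, and C3 joins C4, the carbon with the bromine. So the bromine stays on C4, right next to C3, and the methyl group stays on C1, right next to C7.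

What do you get? You get `C[C:1]1=[C:4](Br)[C@H:3](C)[N:8](C)[CH2:7]1`, with a ring of five atoms: N8, C7, C1, C4 and C3. Count the formal charges there, and you find none. Every atom of both partners ends up in this product, and nothing leaves. C3 now holds four different groups: a hydrogen, a methyl group, N8 and C4. C3-C4 and C7-C1 form in the same step, and at its transition state the reacting atoms form a ring of five atoms.

How high is that barrier? Energies are electronic, at B3LYP-D3(BJ)/def2-SVP; the barrier is counted from the complex of the two partners; each number in a solvent rests on single points at the gas-phase geometries and is set against the gas phase; 0.5 kcal/mol or less counts as about the same. The calculation gives this step a barrier of 1.6 kcal/mol in the gas phase. In acetonitrile the conductor-like model raises the barrier by 0.4 kcal/mol and SMD raises it by 0.1 kcal/mol: both count as about the same as in the gas phase. In toluene the conductor-like model raises the barrier by 0.2 kcal/mol and SMD lowers it by 0.2 kcal/mol: both count as about the same as in the gas phase. Acetonitrile and toluene leave the barrier about where the other does, 0.2 kcal/mol apart, both in the conductor-like model. Charges are IAO charges. The labelled atoms are C7, N8 and C3 of the three-atom chain and C1 and C4 of the triple bond, and at them C3-C4 and C7-C1 form, while C3-N8 drops to a single bond and C4-C1 drops to a double bond. The labelled atoms bear about as much charge, whatever its sign, at the transition state as at the reactant end of the path. Take 100 steps computed alike whose labelled atoms bear about as much charge, signs aside, at the transition state: acetonitrile in the conductor-like model lowers the barrier in 55 of them, leaves it about the same in 33 and raises it in 12; this step is among the 33 with about the same barrier; in SMD acetonitrile leaves this step's barrier about the same.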